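The pentafluorophenyl member is drawn with its reacting atoms labelled: `C[N:6]1[C:3](=[O:2])[C:1](=O)[C:4](Cl)=[C:5]1c1c(F)c(F)c(F)c(F)c1F>>C/[N:6]=[C:5](\c1c(F)c(F)c(F)c(F)c1F)[C:4](Cl)=[C:1]=O.[C-:3]#[O+:2]`. The 3,5-difluorophenyl member starts from `C[N:6]1[C:3](=[O:2])[C:1](=O)[C:4](Cl)=[C:5]1c1cc(F)cc(F)c1`. Both rings hold five atoms, one nitrogen and four carbons: N6 carries a methyl group, C3 and C1 carry carbonyl oxygens, C4 a chlorine and C5 the aryl group. Only the aryl group differs between the two. N6-C3 and C3-C1 break, and C3 leaves with O2 as carbon monoxide, with C3-O2 rising to a triple bond. In the open chain that remains, N6-C5 rises to a double bond, C4-C5 drops to a single bond and C1-C4 rises to a double bond. The aryl group stands on C5, which is bonded to N6, an atom that loses a bond.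

What should such a group do? The forecaster reasoned that an electron-poor aryl on C5 would pull the nitrogen lone pair toward the C5 side. It reasoned that this would weaken N6-C3 and make that bond easier to break. The forecaster expected the pentafluorophenyl group to do this more strongly than the 3,5-difluorophenyl group. It expected the pentafluorophenyl group to accommodate the developing double bond at N6-C5 better as well. The forecaster thought the substituent would act only remotely. The forecaster expected the pentafluorophenyl member to have the lower barrier and guessed a figure for the gap.

Unless something else is named, an energy here is an electronic energy at ωB97M-V/def2-TZVP on geometries from B3LYP-D3(BJ)/def2-SVP in the gas phase, and a barrier is counted from the reactant at its lowest located minimum. On the order of the two barriers, the blind forecast that the pentafluorophenyl member would have the lower barrier holds: the barrier in electronic energy above the reactant at its lowest located minimum at ωB97M-V/def2-TZVP//B3LYP-D3(BJ)/def2-SVP in the gas phase for the pentafluorophenyl member, 45.6 kcal/mol, is lower than that for the 3,5-difluorophenyl member, 46.9 kcal/mol. The blind forecast of 1.5 kcal/mol for the gap by which the pentafluorophenyl member would lie below the other, both barriers taken in electronic energy above the reactant at its lowest located minimum at ωB97M-V/def2-TZVP//B3LYP-D3(BJ)/def2-SVP in the gas phase, came out 0.2 kcal/mol too large, which counts as a hit. In the direct comparison, the barrier in electronic energy above the reactant at its lowest located minimum at ωB97M-V/def2-TZVP//B3LYP-D3(BJ)/def2-SVP in the gas phase of the 3,5-difluorophenyl member lies 1.3 kcal/mol above that of the pentafluorophenyl member.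

How far have N6-C3 and C3-C1 come at the transition state in each member? The bond orders are of Wiberg's kind, in the IAO basis, at B3LYP-D3(BJ)/def2-SVP. The two members are about the same in the mean share of their change in bond order that the two breaking bonds have made, the share of its change in bond order that N6-C3 has made, the share of its change in bond order that C3-C1 has made and the synchronicity, all at the transition state. The transition state is late in both members.

Where does the step end? The reaction energy in electronic energy between the separate, relaxed molecules of the two sides at ωB97M-V/def2-TZVP//B3LYP-D3(BJ)/def2-SVP in the gas phase for the pentafluorophenyl member, 33.5 kcal/mol, is lower than that for the 3,5-difluorophenyl member, 35.3 kcal/mol.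

And with the energies taken at the geometry's own level? The barrier in electronic energy above the reactant at its lowest located minimum at B3LYP-D3(BJ)/def2-SVP in the gas phase for the 3,5-difluorophenyl member, 49.9 kcal/mol, is higher than that for the pentafluorophenyl member, 48.2 kcal/mol.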